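What is the barrier of the step `C[c:9]1[n:4][n:6][n:1](-c2cc(F)cc(F)c2)[n:8]1>>C[C:9]#[N+:8][N-:1]c1cc(F)cc(F)c1.[N:4]#[N:6]`, and how does its number depend on the starting point of the count, the level of theory and the medium?

A methyl group sits on C9 and a difluorophenyl group sits on N1, in a five-membered ring of C9, N4, N6, N1 and N8. N8 lies between C9 and N1, and N4 is joined to N6. Across the arrow, C9-N4 and N1-N6 break. N4 and N6 leave as `N#N`, and C9, N8 and N1 stay in one chain as `CC#[N+][N-]c1cc(F)cc(F)c1`.

The step drawn here, read from left to right, is a loss of dinitrogen from a 2,5-disubstituted tetrazole to a nitrile imine.

From the structures one would expect the cyclic delocalization of the ring to be destroyed before the stabilization of the products is felt. The forecaster reasoned that dinitrogen gains its strength only late on the path. The aryl group on N1 should accept the negative charge building up there and ease the barrier a little, and the methyl group on C9 should help slightly. The reaction energy should be positive on the electronic surface, since the ring would be traded for a less comfortable open-chain product. The forecaster argued that the new nitrogen triple bond would not fully repay this. The forecaster expected conjugation of the anionic nitrogen with the arene to keep the cost in check.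

Barriers are counted from the reactant at its lowest located minimum; unless something else is named they are given in electronic energy, in the gas phase, at ωB97M-V/def2-TZVP//B3LYP-D3(BJ)/def2-SVP.

The climb to the saddle point comes out as a 44.9 kcal/mol barrier in electronic energy above the reactant at its lowest located minimum at ωB97M-V/def2-TZVP//B3LYP-D3(BJ)/def2-SVP in the gas phase. The blind forecast of 45.0 kcal/mol for the barrier in electronic energy above the reactant at its lowest located minimum at ωB97M-V/def2-TZVP//B3LYP-D3(BJ)/def2-SVP in the gas phase was 0.1 kcal/mol too high, which counts as a hit.

The count can also start from the minimum at the reactant end of the path, and from there the calculation has a 44.9 kcal/mol barrier in electronic energy above the minimum at the reactant end of the path at ωB97M-V/def2-TZVP//B3LYP-D3(BJ)/def2-SVP in the gas phase.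

The level of theory is the next question. Keeping the structures of the saddle point and of the minima on both sides as B3LYP-D3(BJ)/def2-SVP gave them, the barrier in electronic energy above the reactant at its lowest located minimum in the gas phase is 37.6 kcal/mol at B3LYP-D3(BJ)/def2-SVP, 37.1 kcal/mol at B3LYP/6-31G(d), 34.2 kcal/mol at B3LYP-D3(BJ)/def2-TZVP, 43.8 kcal/mol at PBE0-D3(BJ)/def2-TZVP and 44.9 kcal/mol at ωB97M-V/def2-TZVP. Set against the geometry's own level, going from B3LYP-D3(BJ)/def2-SVP to B3LYP/6-31G(d)//B3LYP-D3(BJ)/def2-SVP, in electronic energy in the gas phase, moves the barrier, counted from the reactant at its lowest located minimum, by 0.6 kcal/mol, which counts as about the same. In a second comparison, going from B3LYP-D3(BJ)/def2-SVP to B3LYP-D3(BJ)/def2-TZVP//B3LYP-D3(BJ)/def2-SVP, in electronic energy in the gas phase, lowers the barrier, counted from the reactant at its lowest located minimum, by 3.4 kcal/mol. In a third, going from B3LYP-D3(BJ)/def2-SVP to PBE0-D3(BJ)/def2-TZVP//B3LYP-D3(BJ)/def2-SVP, in electronic energy in the gas phase, raises the barrier, counted from the reactant at its lowest located minimum, by 6.1 kcal/mol.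

Turning to the medium, going from the gas phase to a conductor-like polarizable continuum model of acetonitrile at B3LYP-D3(BJ)/def2-SVP, in electronic energy, moves the barrier, counted from the reactant at its lowest located minimum, by 0.6 kcal/mol, which counts as about the same. Alongside it, going from the gas phase to the SMD (solvation model based on density) continuum model of acetonitrile at B3LYP-D3(BJ)/def2-SVP, in electronic energy, raises the barrier, counted from the reactant at its lowest located minimum, by 1.3 kcal/mol. For the other solvent, going from the gas phase to a conductor-like polarizable continuum model of toluene at B3LYP-D3(BJ)/def2-SVP, in electronic energy, moves the barrier, counted from the reactant at its lowest located minimum, by 0.4 kcal/mol, which counts as about the same. Finally, going from the gas phase to the SMD (solvation model based on density) continuum model of toluene at B3LYP-D3(BJ)/def2-SVP, in electronic energy, raises the barrier, counted from the reactant at its lowest located minimum, by 1.1 kcal/mol.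

The step leads to products, and its end point remains to be placed. The path has a reaction energy in electronic energy between the minima at the two ends of the path at B3LYP-D3(BJ)/def2-SVP in the gas phase that comes to 16.3 kcal/mol. It also has a reaction energy in electronic energy between the minima at the two ends of the path at ωB97M-V/def2-TZVP//B3LYP-D3(BJ)/def2-SVP in the gas phase that comes to 17.7 kcal/mol. The separated products show a reaction energy in electronic energy between the separate, relaxed molecules of the two sides at ωB97M-V/def2-TZVP//B3LYP-D3(BJ)/def2-SVP in the gas phase that comes to 19.9 kcal/mol. On the energy of the whole step, the blind forecast of 19.0 kcal/mol for the reaction energy in electronic energy between the separate, relaxed molecules of the two sides at ωB97M-V/def2-TZVP//B3LYP-D3(BJ)/def2-SVP in the gas phase was 0.9 kcal/mol too low, which counts as a hit.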